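Start with the groups around the reacting atoms in `[CH:9]#[N+:7][S-:2].CS(=O)(=O)/[N:6]=[CH:3]/C>>CS(=O)(=O)[N:6]1[S:2][N:7]=[CH:9][C@H:3]1C`. The first partner is a chain of three atoms: C9 carries a single hydrogen and is joined to N7, which bears a formal positive charge, and N7 is joined to S2, which bears a formal negative charge. That one hydrogen is the whole of the substitution on the chain. The second partner is an imine: C3 carries a methyl group and a hydrogen, and N6 carries a methylsulfonyl group, joined through the sulfur of that group.

Now pair the ends. C9 has to reach C3, and S2 has to reach N6. C9-C3 forms, S2-N6 forms, and C3-N6 drops to a single bond. In the product, `C[C@@H:3]1[CH:9]=[N:7][S:2][N:6]1S(C)(=O)=O`, the atoms S2, N7, C9, C3 and N6 make a five-membered ring. C9 and N7 are joined there by a double bond, and S2 is bonded to both nitrogens. The methyl group stays on C3 and the methylsulfonyl group stays on N6, so the two substituents of the imine end up on neighbouring ring atoms.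

The step drawn here, read from left to right, is a 1,3-dipolar cycloaddition of a nitrile sulfide to an imine. This way round is computed here as a rival to the other one; whether partners of these two kinds take it in an experiment is not said here.

A synthetic chemist wants a height for the barrier, and a computed barrier belongs to a level. The saddle point and the minima on both sides were optimised at B3LYP-D3(BJ)/def2-SVP, and every other level here is a single point on those structures. How far does the barrier shift at each of the other levels, and in which direction? What height does each level give? The level is B3LYP-D3(BJ)/def2-SVP in the gas phase and the energies are given in electronic energy, unless something else is named; a barrier is counted from the separated molecules.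

Take the basis set alone. In electronic energy in the gas phase, the change from B3LYP-D3(BJ)/def2-SVP to B3LYP-D3(BJ)/def2-TZVP//B3LYP-D3(BJ)/def2-SVP raises the barrier, counted from the separated molecules, by 3.4 kcal/mol. The next change swaps functional and basis set in one move. In electronic energy in the gas phase, the change from B3LYP-D3(BJ)/def2-SVP to M06-2X/6-311+G(d,p)//B3LYP-D3(BJ)/def2-SVP raises the barrier, counted from the separated molecules, by 6.2 kcal/mol. The third change also swaps both. In electronic energy in the gas phase, the change from B3LYP-D3(BJ)/def2-SVP to ωB97X-D/def2-TZVP//B3LYP-D3(BJ)/def2-SVP raises the barrier, counted from the separated molecules, by 8.6 kcal/mol.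

Now the heights themselves, in the same order. In the calculation, keeping the structures of the saddle point and of the minima on both sides as B3LYP-D3(BJ)/def2-SVP gave them, the barrier in electronic energy above the separated molecules in the gas phase is 6.9 kcal/mol at B3LYP-D3(BJ)/def2-SVP, 10.3 kcal/mol at B3LYP-D3(BJ)/def2-TZVP, 13.1 kcal/mol at M06-2X/6-311+G(d,p) and 15.5 kcal/mol at ωB97X-D/def2-TZVP.

And the two sides of the step, the separated partners against the ring? The calculation arrives at a reaction energy of -31.5 kcal/mol in electronic energy between the separate, relaxed molecules of the two sides at B3LYP-D3(BJ)/def2-SVP in the gas phase. With the basis set changed, the figure is a reaction energy of -30.0 kcal/mol in electronic energy between the separate, relaxed molecules of the two sides at B3LYP-D3(BJ)/def2-TZVP//B3LYP-D3(BJ)/def2-SVP in the gas phase. The remaining two levels give a reaction energy of -33.3 kcal/mol in electronic energy between the separate, relaxed molecules of the two sides at M06-2X/6-311+G(d,p)//B3LYP-D3(BJ)/def2-SVP in the gas phase and a reaction energy of -35.0 kcal/mol in electronic energy between the separate, relaxed molecules of the two sides at ωB97X-D/def2-TZVP//B3LYP-D3(BJ)/def2-SVP in the gas phase.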